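Trust nothing but the drawing, and begin there. What sits on the five-membered ring of `CCC[C:4]1=[C:6](C#N)[C:2](=[O:1])[C:10](=[O:9])[O:5]1`? A propyl chain stands on C4 and a cyano group on C6. C2 carries O1 as a carbonyl oxygen, C10 carries O9 in the same way, and the ring oxygen O5 links C10 back to C4. C2 and C10 are directly bonded, so C10 has ring neighbours on both sides, one carbon and one oxygen.

The step as drawn is `CCC[C:4]1=[C:6](C#N)[C:2](=[O:1])[C:10](=[O:9])[O:5]1>>CCC[C:4]([C:6](C#N)=[C:2]=[O:1])=[O:5].[C-:10]#[O+:9]`. The step drawn here, read from left to right, is a loss of carbon monoxide from a furan-2,3-dione to an alpha-oxoketene. Two bonds break, O5-C10 and C10-C2, and C10 leaves with O9. As drawn, O5-C4 rises to a double bond, C6-C4 drops to a single bond, C2-C6 rises to a double bond and C10-O9 rises to a triple bond.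

Which of the two breaking bonds should give way first? The forecaster reasoned that C10-C2 would be weak since it joined two carbonyl carbons. The forecaster expected the ester-type bond O5-C10 to resist cleavage until C10 had begun to turn into carbon monoxide. From this it concluded that C10-C2 would stretch first and that O5-C10 would lengthen only once the barrier was crossed. The path should then run in two stages, with the carbon monoxide detaching from O5 in the second. The forecaster judged that the transition state would be central since only one bond would be substantially broken there. It expected a barrier within reach of heating.

Now to the calculation. Barriers are counted from the minimum at the reactant end of the path; unless something else is named they are given in electronic energy, in the gas phase, at B3LYP-D3(BJ)/def2-SVP. By bond order is meant the Wiberg bond order in the IAO basis.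

Look at C10 and its two ring bonds: how long are they, and how strong? 2% into the stretch of the path in which the bonds change, the electronic energy at B3LYP-D3(BJ)/def2-SVP in the gas phase stands at 4.5 kcal/mol above the minimum at the reactant end of the path; O5-C10 is 1.49 Å long (bond order 0.85), C10-C2 is 1.61 Å long (0.84).

Which of O5-C10 and C10-C2 moves first? The blind forecast that C10-C2 would change before O5-C10 along the path does not hold: along the path O5-C10 changes before C10-C2. O5-C10 reaches half of its change at 25% of the stretch of the path in which the bonds change, and C10-C2 reaches half of its change at 43% of that stretch.

Is there a real break between the two changes, a second stage for C10 to leave in? The blind forecast that the path would run in two stages does not hold: along the path the bonds change in one stage.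

Where along that stretch does the saddle sit? The transition state lies at 56% of the stretch of the path in which the bonds change. The blind forecast that the transition state would be central does not hold: judged by how far the bond changes have come at the transition state, 75% on average (under 40% early, over 60% late), the transition state is late; the per cent of the stretch says where it lies on the way, which is another measure.

And how high is that saddle? One calculation comes to a barrier of 26.6 kcal/mol in electronic energy above the minimum at the reactant end of the path at ωB97M-V/def2-TZVP//B3LYP-D3(BJ)/def2-SVP in the gas phase. The path's own figure is a barrier of 28.1 kcal/mol in electronic energy above the minimum at the reactant end of the path at B3LYP-D3(BJ)/def2-SVP in the gas phase. The blind forecast of 32.0 kcal/mol for the barrier in electronic energy above the minimum at the reactant end of the path at B3LYP-D3(BJ)/def2-SVP in the gas phase was 3.9 kcal/mol too high.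

What remains of O5-C10 and C10-C2 beyond the saddle? 98% into the stretch of the path in which the bonds change, the electronic energy at B3LYP-D3(BJ)/def2-SVP in the gas phase stands at 25.3 kcal/mol above the minimum at the reactant end of the path; O5-C10 is 2.51 Å long (bond order 0.06), C10-C2 is 2.72 Å long (0.05). At 98% of that stretch the path is not yet at its end: the energy there lies 5.1 kcal/mol above the minimum at the product end of the path. The calculation gives a reaction energy of 20.2 kcal/mol in electronic energy between the minima at the two ends of the path at B3LYP-D3(BJ)/def2-SVP in the gas phase. On the same geometries the more reliable ωB97M-V/def2-TZVP gives this step a reaction energy of +13.2 kcal/mol.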